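Let us start from what is drawn. The diene `[CH2:4]=[CH:9]/[CH:7]=[CH:3]\Cl` carries a chlorine on its terminal carbon C3, while its other end, C4, is a plain methylene. In between sit C7 and C9. The partner `O=C1CC[CH:2]=[C:5]1Br` is a five-membered ring with a carbonyl group. Its ring double bond runs from C2 to C5. C5 bears the bromine and sits next to the carbonyl carbon, and C2 carries a hydrogen and is joined to a ring methylene.

The product `O=C1CC[C@@H:2]2[C@H:3](Cl)[CH:7]=[CH:9][CH2:4][C@:5]12Br` tells us what has to happen. C4-C5 forms and C3-C2 forms. C4-C9 drops to a single bond, C7-C3 drops to a single bond, and C5-C2 drops to a single bond. C9-C7 rises to a double bond. At the saddle point the reacting atoms form a ring of six atoms, and the calculation located it in the exo arrangement.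

The saddle point and the minima on both sides were optimised at B3LYP-D3(BJ)/def2-SVP; each further level that we write on the board is a single point on those structures.

Two questions are open for us. How high is the climb to this saddle point? And what does the same step release, level by level?

Here is our convention for the board: energies are given in electronic energy at B3LYP-D3(BJ)/def2-SVP in the gas phase, unless something else is named, and a barrier is counted from the separated molecules.

For the climb, keeping the structures of the saddle point and of the minima on both sides as B3LYP-D3(BJ)/def2-SVP gave them, the barrier in electronic energy above the separated molecules in the gas phase is 21.2 kcal/mol at B3LYP-D3(BJ)/def2-SVP, 20.1 kcal/mol at PBE0-D3(BJ)/def2-SVP and 28.9 kcal/mol at ωB97M-V/def2-TZVP.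

Now the reaction energies, starting at the geometry's own level, where the computed value is a reaction energy of -43.0 kcal/mol in electronic energy between the separate, relaxed molecules of the two sides at B3LYP-D3(BJ)/def2-SVP in the gas phase. Next on the board we write a reaction energy of -51.3 kcal/mol in electronic energy between the separate, relaxed molecules of the two sides at PBE0-D3(BJ)/def2-SVP//B3LYP-D3(BJ)/def2-SVP in the gas phase. The third entry for this step is a reaction energy of -42.8 kcal/mol in electronic energy between the separate, relaxed molecules of the two sides at ωB97M-V/def2-TZVP//B3LYP-D3(BJ)/def2-SVP in the gas phase.

That leaves the shift in the climb against the geometry's own level: going from B3LYP-D3(BJ)/def2-SVP to ωB97M-V/def2-TZVP//B3LYP-D3(BJ)/def2-SVP, in electronic energy in the gas phase, raises the barrier, counted from the separated molecules, by 7.8 kcal/mol.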